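`C[C:1]#[N+:9][S-:5].N#CC[N:3]=[CH2:6]`

A methyl group sits on C1 of the nitrile sulfide and a cyanomethyl group on N3 of the imine, in the step drawn as `C[C:1]#[N+:9][S-:5].N#CC[N:3]=[CH2:6]>>C[C:1]1=[N:9][S:5][N:3](CC#N)[CH2:6]1`. The step drawn here, read from left to right, is a 1,3-dipolar cycloaddition of a nitrile sulfide to an imine. This way round is one of two ways in which these two partners could add; calculation alone does not settle which way such partners take in an experiment.

The nitrile sulfide `C[C:1]#[N+:9][S-:5]` carries a formal positive charge on N9 and a formal negative charge on S5, and its reacting ends are C1 and S5. The imine `[CH2:6]=[N:3]CC#N` reacts at its double bond between N3 and C6, and C6 is a methylene end with two hydrogens. The product `C[C:1]1=[N:9][S:5][N:3](CC#N)[CH2:6]1` is one neutral molecule, a five-membered ring closed by two new bonds. C1-C6 forms between the nitrile carbon and the methylene end, and S5-N3 forms between the sulfur and the imine nitrogen. C1-N9, drawn as a triple bond on the reactant side, is drawn as a double bond on the product side, and C6-N3 drops to a single bond. No drawn bond breaks outright. Neither formal charge remains on the product side.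

In this class two molecules become one; the level is B3LYP-D3(BJ)/def2-SVP in the gas phase, for geometries and harmonic frequencies too; for both reaction energies the reactant side's energy is taken off the product side's: a difference between the separate, relaxed molecules of the two sides; each species counts as an ideal gas at 1 atm, 298.15 K. This step has an electronic reaction energy of -30.1 kcal/mol; in free energy it stands at -14.0 kcal/mol: a correction of +16.1 kcal/mol. +13.7 kcal/mol is the entropy term by itself: two freely moving molecules have become one, which trades translation and rotation for vibration; the remaining +2.4 kcal/mol of the correction comes from zero-point energy and thermal enthalpy. Over all 22,021 computed steps in which two molecules become one, whatever their class, none larger than 28 non-hydrogen atoms, the corrections have their median at +18.1 kcal/mol; +16.1 kcal/mol to +19.7 kcal/mol holds four in five; without a class to go by, the estimate is the electronic reaction energy plus 18.1 kcal/mol, give or take 2.0 kcal/mol. The margin is too narrow for some kinds of joining, though, whose correction is only about 15 kcal/mol. Narrowed to this class (69 counted steps) the median correction is +17.5 kcal/mol and four in five fall between +15.9 kcal/mol and +18.8 kcal/mol; this step's own correction lies inside that range. For a further step of the class: add 17.5 kcal/mol to its electronic reaction energy to obtain the one in free energy; margin 1.6 kcal/mol, as far as that range reaches from the median; what the margin covers is the correction's spread, not the error of a reaction energy. For this step the count of molecules alone leads to -12.0 kcal/mol, the calculation to -14.0 kcal/mol: a gap of 2.0 kcal/mol, inside the count's margin of 2.0 kcal/mol. The class's rule yields -30.1 kcal/mol plus 17.5 kcal/mol, that is -12.6 kcal/mol, and leaves 1.4 kcal/mol to the computed -14.0 kcal/mol: inside the class's margin of 1.6 kcal/mol; of the two the class's rule lands nearer. With the geometries unchanged, a better level, ωB97M-V/def2-TZVP, gives this step an electronic reaction energy of -37.9 kcal/mol.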